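In the alkene `[CH2:1]=[C:9](C)NC(C)=O`, C9 carries a methyl group and the nitrogen of an acetamido group, while C1, the other end of the double bond, is a bare methylene end. In the second molecule, `[CH:8]#[N+:5][CH2-:7]`, N5 stands between two carbons: C8, which bears one hydrogen and is drawn with a triple bond to N5, and the methylene carbon C7. The formal positive charge is drawn on N5 and the formal negative charge on C7. Two bonds form, C8-C1 and C7-C9, while C8-N5 drops to a double bond and C1-C9 drops to a single bond. The drawn product `CC(=O)N[C@]1(C)CC=NC1` holds a five-membered ring with one carbon-nitrogen double bond, and the methyl and acetamido groups stay together on one ring carbon.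

The step drawn here, read from left to right, is a 1,3-dipolar cycloaddition of a nitrile ylide to an alkene.

How high is the barrier of this step? What becomes of that figure when the kind of energy is changed, and what becomes of it when the same geometries are treated at other levels? All figures below belong to one saddle point and one pair of separated molecules.

Barriers are counted from the separated molecules; unless something else is named they are given in electronic energy, in the gas phase, at ωB97M-V/def2-TZVP//B3LYP-D3(BJ)/def2-SVP. On this footing the calculation places the saddle point at a barrier of 9.5 kcal/mol in electronic energy above the separated molecules at ωB97M-V/def2-TZVP//B3LYP-D3(BJ)/def2-SVP in the gas phase.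

The zero-point term comes next, with a barrier of 10.9 kcal/mol in electronic energy with zero-point energy above the separated molecules at ωB97M-V/def2-TZVP//B3LYP-D3(BJ)/def2-SVP in the gas phase. Going from electronic energy to electronic energy with zero-point energy at B3LYP-D3(BJ)/def2-SVP in the gas phase raises the barrier, counted from the separated molecules, by 1.4 kcal/mol.

Enthalpy is the following kind, with a barrier of 10.2 kcal/mol in enthalpy above the separated molecules at ωB97M-V/def2-TZVP//B3LYP-D3(BJ)/def2-SVP in the gas phase. Going from electronic energy to enthalpy at B3LYP-D3(BJ)/def2-SVP in the gas phase moves the barrier, counted from the separated molecules, by 0.7 kcal/mol, which counts as about the same.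

The free energy then brings a barrier of 24.0 kcal/mol in free energy (harmonic, 1 atm) above the separated molecules at ωB97M-V/def2-TZVP//B3LYP-D3(BJ)/def2-SVP in the gas phase. Going from electronic energy to free energy (harmonic, 1 atm) at B3LYP-D3(BJ)/def2-SVP in the gas phase raises the barrier, counted from the separated molecules, by 14.5 kcal/mol.

The treatment of low modes after Grimme places the entropy of each vibration between that of a harmonic oscillator and that of a free rotor, closer to the rotor the softer the vibration, and leaves zero-point energy and enthalpy harmonic. With this treatment the saddle point stands at a barrier of 23.5 kcal/mol in free energy (low modes after Grimme, 1 atm) above the separated molecules at ωB97M-V/def2-TZVP//B3LYP-D3(BJ)/def2-SVP in the gas phase. Going from electronic energy to free energy (low modes after Grimme, 1 atm) at B3LYP-D3(BJ)/def2-SVP in the gas phase raises the barrier, counted from the separated molecules, by 14.0 kcal/mol.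

The standard state is the remaining choice. The harmonic treatment then has a barrier of 22.1 kcal/mol in free energy (harmonic, 1 M) above the separated molecules at ωB97M-V/def2-TZVP//B3LYP-D3(BJ)/def2-SVP in the gas phase. Going from electronic energy to free energy (harmonic, 1 M) at B3LYP-D3(BJ)/def2-SVP in the gas phase raises the barrier, counted from the separated molecules, by 12.6 kcal/mol. The treatment of low modes has a barrier of 21.6 kcal/mol in free energy (low modes after Grimme, 1 M) above the separated molecules at ωB97M-V/def2-TZVP//B3LYP-D3(BJ)/def2-SVP in the gas phase. Going from electronic energy to free energy (low modes after Grimme, 1 M) at B3LYP-D3(BJ)/def2-SVP in the gas phase raises the barrier, counted from the separated molecules, by 12.1 kcal/mol.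

The kind of energy now returns to the bare electronic energy, and the functional and basis set are varied on fixed structures. On the geometries optimised at B3LYP-D3(BJ)/def2-SVP, the saddle point's and those of the minima on both sides, the barrier in electronic energy above the separated molecules in the gas phase comes to 7.0 kcal/mol at B3LYP-D3(BJ)/def2-SVP, 5.0 kcal/mol at B3LYP-D3(BJ)/6-31G(d), 6.5 kcal/mol at M06-2X/6-31G(d), 9.4 kcal/mol at ωB97X-D/def2-SVP and 9.5 kcal/mol at ωB97M-V/def2-TZVP. Each of these can also be read as a shift from the level of the geometry. With the functional kept and the basis set exchanged, going from B3LYP-D3(BJ)/def2-SVP to B3LYP-D3(BJ)/6-31G(d)//B3LYP-D3(BJ)/def2-SVP, in electronic energy in the gas phase, lowers the barrier, counted from the separated molecules, by 2.0 kcal/mol. With both exchanged, going from B3LYP-D3(BJ)/def2-SVP to M06-2X/6-31G(d)//B3LYP-D3(BJ)/def2-SVP, in electronic energy in the gas phase, moves the barrier, counted from the separated molecules, by 0.5 kcal/mol, which counts as about the same. With the basis set kept and the functional exchanged, going from B3LYP-D3(BJ)/def2-SVP to ωB97X-D/def2-SVP//B3LYP-D3(BJ)/def2-SVP, in electronic energy in the gas phase, raises the barrier, counted from the separated molecules, by 2.4 kcal/mol.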